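The bonds to make and break carry their atom labels in the reaction as drawn: `C[C:8](Cl)=[C:4]=O.CC(Cl)=[C:3]=[O:9]>>C/C(Cl)=[C:3]1/[C@@:8](C)(Cl)[C:4](=O)[O:9]1`. Both reactants are the same molecule, a ketene with a methyl group and a chlorine on its end carbon, and the labels tell the two molecules apart. In one, the end carbon is C8 and the central carbon is C4. In its partner, the central carbon is C3 and the oxygen on it is O9. The end carbon of the partner bears no label, and it has its methyl group and its chlorine on both sides of the arrow.

C8-C3 is a new bond, joining the end carbon of one molecule to the central carbon of the other. C4-O9 is the second new bond, joining the central carbon of one molecule to the oxygen of the other. No bond is lost outright. C8-C4 drops to a single bond, and C3-O9 drops to a single bond.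

Now the product as drawn. It has a four-membered ring of C3, C8, C4 and O9. C3 and C4 are both bonded to C8 and to O9. C4 still has its own oxygen as a carbonyl group, so the ring is a lactone with O9 as the ring oxygen. C3 carries a carbon-carbon double bond out of the ring, the same double bond that the partner has as a ketene. C8 now bears four different groups, namely methyl, chlorine, C3 and C4, so it is a stereocentre.

How high is the barrier to this dimer?

Each number in a solvent rests on single points at the gas-phase geometries, in electronic energy at B3LYP-D3(BJ)/def2-SVP, and is set against the gas phase; the barrier is counted from the complex of the two partners; up to 0.5 kcal/mol counts as about the same. The calculation gives the step a barrier of 21.2 kcal/mol in the gas phase. In the conductor-like model acetonitrile lowers the barrier by 2.3 kcal/mol and toluene lowers it by 1.3 kcal/mol. In SMD acetonitrile lowers the barrier by 2.0 kcal/mol and toluene lowers it by 1.0 kcal/mol. For each solvent the two continuum models, the conductor-like one and SMD, give barriers within 0.5 kcal/mol of each other. By charge is meant the IAO charge. The labelled atoms are C8 and C4 of one molecule and C3 and O9 of the other, and at them C8-C3 and C4-O9 form, and C8-C4 and C3-O9 drop to single bonds. Signs aside, the labelled atoms bear 0.13 e more charge at the transition state than at the reactant end of the path. Take 100 steps computed alike whose labelled atoms bear over 0.10 e more charge, signs aside, at the transition state: acetonitrile in the conductor-like model lowers the barrier in 64 of them, leaves it about the same in 20 and raises it in 16; this step is among the 64 with the lower barrier; in SMD acetonitrile lowers this step's barrier.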